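`CC[O:3][C:7]1(COC(C)C)[N:8]=[N:2]1>>CC[O:3][C:7]COC(C)C.[N:8]#[N:2]`

`CC[O:3][C:7]1(CCOC)[N:8]=[N:2]1>>CC[O:3][C:7]CCOC.[N:8]#[N:2]`

One class holds both reactions shown: taken from left to right as drawn, either one is a loss of dinitrogen from a diazirine to a carbene.

The single change between the two structures lies in the chain on C7. In the isopropoxy member that chain is a methylene group bearing an ether oxygen, and this oxygen carries an isopropyl group; in the methoxymethyl member it is two methylene groups in a row, ending in an ether oxygen that carries a methyl group. On the left-hand side of each reaction stands one molecule with a three-membered diazirine ring. The ring atoms are C7, N8 and N2, and C7 also holds O3 of an ethoxy group. On the right-hand side stand two molecules: dinitrogen and the carbene centred on C7, whose two bonded neighbours are O3 and the chain. In both reactions C7-N8 and C7-N2 break, so the ring is gone on the right. N8-N2, drawn double on the left, is drawn triple on the right. On both sides of each reaction the changed chain is attached to C7 through a methylene carbon. Its ether oxygen is the second atom from C7 in the isopropoxy member and the third in the methoxymethyl member, and the isopropyl and methyl ends lie beyond that oxygen.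

The same structures, those optimised at B3LYP-D3(BJ)/def2-SVP, are used at both levels; lower means further towards the negative; at 1.0 kcal/mol or less apart, two reaction energies are too close to call; the four reaction energies are electronic energies, computed for the gas phase; either member's reaction energy is a difference between the separate, relaxed molecules of the two sides: right-hand side less left-hand side.

The isopropoxy member has a reaction energy of 3.5 kcal/mol at B3LYP-D3(BJ)/def2-SVP, the methoxymethyl member one of 4.7 kcal/mol, so that the isopropoxy member lies 1.2 kcal/mol lower.

The isopropoxy member's reaction energy at ωB97M-V/def2-TZVP amounts to -1.4 kcal/mol, the methoxymethyl member's to -0.5 kcal/mol: a difference of 0.9 kcal/mol, too close to call.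

The methoxymethyl member's reaction energy less the isopropoxy member's equals the energy of an exchange on paper, in which the methoxymethyl member's reaction runs forwards and the isopropoxy member's backwards.

The isopropoxy member's reaction energy shifts by -4.9 kcal/mol between B3LYP-D3(BJ)/def2-SVP and ωB97M-V/def2-TZVP; the methoxymethyl member's shifts by -5.2 kcal/mol; the difference was +1.2 kcal/mol and becomes +0.9 kcal/mol: a change of 0.3 kcal/mol.

In this class, where 102 pairs of 78 reactions are counted, by size, reaction energies shift by 6.2 kcal/mol in the median and differences change by 0.4 kcal/mol; eight in ten differences change by no more than 0.9 kcal/mol; of 64 pairs with a lower member at B3LYP-D3(BJ)/def2-SVP, that member is still the lower at ωB97M-V/def2-TZVP in 55, the other one in none, and the call is too close in 9; this pair is one of the pairs counted for the class.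

On a further pair from this class, carry the difference at B3LYP-D3(BJ)/def2-SVP over unchanged; eight times out of ten the difference at ωB97M-V/def2-TZVP lies within 0.9 kcal/mol of that; the ranking is kept in 55 of 64 ranked pairs; a difference changes by 0.4 kcal/mol in the median, a reaction energy on its own shifts by 6.2 kcal/mol: at least twice as much; whether either level is right in itself, these counts do not say.

In this pair the difference changes by 0.3 kcal/mol, within the rule's 0.9 kcal/mol; at B3LYP-D3(BJ)/def2-SVP the lower reaction energy belongs to the isopropoxy member; at ωB97M-V/def2-TZVP the call is too close.

How often such an estimate holds was counted on some computed cases of the class; for further cases it may hold less often.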